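`[NH2:4]c1c(C(=O)NC(C)(C)C)sc2nc(SC)[n:8][c:6](-[c:7]3[c:5](c(cc[cH:2]3)OC)[F:3])[c:9]21`

A methoxy-bearing benzene ring is joined through the single bond C6-C7 to the pyrimidine ring of a core in which pyrimidine and thiophene are fused: `[NH2:4]c1c(C(=O)NC(C)(C)C)sc2nc(SC)[n:8][c:6](-[c:7]3[c:5](c(cc[cH:2]3)OC)[F:3])[c:9]21`. The moving part is the bond C6-C7. The motion is a turn about the bond that joins two aromatic rings, by way of the flat form. Next to the axis, C5 bears a fluorine, C2 bears a hydrogen, C9 belongs to a fused ring and N8 is bare. The thiophene carbon bonded to C9 carries an amino group with H4, the adjacent thiophene carbon holds a carboxamide whose nitrogen bears a tertiary butyl group, and a methylsulfanyl group sits on the pyrimidine ring between its nitrogen atoms. Structures and energies were computed with OrbMol v2 (a neural network potential).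

The forecaster read the main cost of the flat form as the hydrogen on C2 having to pass the amino group lying beyond C9, while the fluorine passing N8 was taken to add only a mild repulsion against the lone pair. The fusion of thiophene to pyrimidine was thought to splay the neighbouring substituents apart and to make this contact softer than its counterpart in a naphthalene. The amino group seemed able to pyramidalize and bend away, and the exocyclic bonds to fan out, although the adjacent amide carbonyl partly held its hydrogens in place. Some conjugation regained between the rings in the flat form was counted as a small offset to the strain. On these grounds the forecaster settled on a moderate barrier. For the starting form, the forecaster pictured rings strongly twisted but not perpendicular, with an amino hydrogen leaning over the aryl face or towards the fluorine and residual conjugation pulling the rings somewhat towards each other's plane.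

The potential mimics ωB97M-V/def2-TZVPD. The path runs from the starting form over the top of the barrier to the final form. At the top of the barrier C9 faces C2 and N8 faces C5. The twist of one ring against the other moves from about 70° through 23° at the top of the barrier to about 65°. The guess of 60° for the twist at the start was about 10° too narrow. The dihedral angle C9-C6-C7-C5 is 152° at the top of the barrier. At the top of the barrier, where C9 meets C2, H4···H2 is down to 1.92 Å. Where N8 passes C5, N8···F3 closes to 2.53 Å at the top of the barrier. C6-C7 moves from 1.49 Å through 1.50 Å at the top of the barrier to 1.49 Å. The angle C6-C7-C5 keeps the value 120° from start to end. Barriers start from the starting minimum, as gas-phase electronic energy, save where noted. The calculation returns a 15.7 kcal/mol barrier in electronic energy. The path was followed from a single initial conformer. For the barrier in electronic energy the forecast came to 14.0 kcal/mol, 1.7 kcal/mol too low. Thermal corrections give 17.4 kcal/mol as the free energy of activation at 298 K (Grimme's treatment of low modes). End minus start comes to 0.0 kcal/mol in electronic energy, and the two count as level. In free energy at 298 K the end lies at 0.1 kcal/mol against the start. Only this passage was computed, not the one that brings C9 past C5.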